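I start with what the forecaster could see. It had the two drawn structures, the list of bonds that change, the level and the medium. It had no energy, no distance and no frequency from the calculation.

The structures come next. The reactant is `CC(=O)C(=O)[CH:1]=[O:6]`. A methyl ketone sits beside a second ketone, and that one carries the formyl group. C1 is the formyl carbon, H1 its hydrogen, O6 its oxygen. The product is `CC(=O)C([O-])=[C+:1][OH:6]`. The former H1 now stands on O6. C1 is drawn with a positive formal charge, and the oxygen of the neighbouring former ketone with a negative one. I commit to the bookkeeping. O6-H1 forms. C1-H1 breaks. No second molecule takes part. The reacting atoms C1, H1 and O6 make a ring of three atoms at the transition state.

Now the forecast, told briefly. The forecaster reasoned that a hydrogen passing from a carbon to the oxygen on that same carbon should be costly. It pictured the hydrogen held in a tight triangle with bent partial bonds. It thought that the moving hydrogen would carry no charge to speak of, so it expected no polar help. The forecaster argued that the neighbouring ketone and the new hydroxyl group should steady the product, and that this should take something off the barrier. On position, the forecaster reasoned that a step ending above its start should have its saddle toward the product side. It expected C1-H1 to be visibly stretched there. It expected O6-H1 to be the longer of the two partial bonds at that point.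

I turn to the calculation, geometry before anything else. At the start it gives a C1-H1 distance of 1.11 Å at the reactant end of the path. At the far end it gives an O6-H1 distance of 0.97 Å at the product end of the path. Between them, the saddle point shows O6-H1 at 1.19 Å and C1-H1 at 1.25 Å at the transition state. The forecaster's guess that O6-H1 would be the longer of the two partial bonds does not hold. The vibration along the path is a single imaginary frequency of 2109i cm-1. Which stretch carries that mode? By the calculation, O6-H1 makes up 69% of the stretching of the two forming and breaking bonds in the imaginary mode, and C1-H1 makes up 31% of the stretching of the two forming and breaking bonds in the imaginary mode. As for the shape of the path, the path runs in one stage.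

How far have the bonds changed at the saddle? One convention is needed here: the bond orders are of Wiberg's kind, in the IAO basis and the charges are IAO charges, at B3LYP-D3(BJ)/def2-SVP. The calculation finds O6-H1 with a bond order of 0.34 at the transition state and C1-H1 with a bond order of 0.47. The bond inside the formyl group appears as C1-O6 with a bond order of 1.76. In terms of progress, O6-H1 stands at 37% of its change in bond order, and C1-H1 stands at 48% of its change in bond order. Over both bonds, on average the two forming and breaking bonds stand at 42% of their change in bond order.

What of the charge on the moving hydrogen? The calculation starts from H1 with a charge of 0.12 e at the reactant end of the path. At the top it has H1 with a charge of 0.40 e at the transition state. The forecaster expected this hydrogen to carry no charge to speak of, but it comes out more positive than that. For the carbon I note C1 with a charge of 0.21 e at the reactant end of the path and then C1 with a charge of 0.03 e at the transition state. For the oxygen I note O6 with a charge of -0.31 e at the reactant end of the path and then O6 with a charge of -0.39 e at the transition state.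

Now the energies. One convention, stated once: unless something else is named, an energy here is an electronic energy at ωB97M-V/def2-TZVP on geometries from B3LYP-D3(BJ)/def2-SVP in the gas phase, and a barrier is counted from the minimum at the reactant end of the path. How high is the climb? According to the calculation, the same saddle point gives a barrier in electronic energy above the minimum at the reactant end of the path in the gas phase of 82.7 kcal/mol at B3LYP-D3(BJ)/def2-SVP, 82.9 kcal/mol at M06-2X/def2-TZVP and 81.2 kcal/mol at ωB97M-V/def2-TZVP. For the whole step the calculation gives a reaction energy of 43.9 kcal/mol in electronic energy between the minima at the two ends of the path at ωB97M-V/def2-TZVP//B3LYP-D3(BJ)/def2-SVP in the gas phase.

That leaves the verdicts, one guess at a time. On the height: the blind forecast of 68.0 kcal/mol for the barrier in electronic energy above the minimum at the reactant end of the path at ωB97M-V/def2-TZVP//B3LYP-D3(BJ)/def2-SVP in the gas phase came out 13.2 kcal/mol too low. On the place of the saddle along the path: the blind forecast that the transition state would be late does not hold: the transition state is central. On the new bond to oxygen: the blind forecast of 1.28 Å for O6-H1 at the transition state came out 0.09 Å too long, which counts as a hit. On the old bond to carbon: the forecast of 1.20 Å for C1-H1 came out 0.05 Å too short, which counts as a hit.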